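For the step `O=[C:4]1[CH2:8][C@@:6](c2cccc(Cl)c2)(C(F)(F)F)[O:9]1>>O=[C:4]=[CH2:8].FC(F)(F)[C:6](c1cccc(Cl)c1)=[O:9]`, in which C8-C6 and O9-C4 have to be broken and no new pair of atoms is joined, what is the barrier in two kinds of calculation on one set of geometries, where does this step stand among its class, and what is to be allowed for on a next step of that class?

The step drawn here, read from left to right, is a [2+2] cycloreversion of a beta-lactone to a ketene and a carbonyl compound.

The reactant `O=[C:4]1[CH2:8][C@@:6](c2cccc(Cl)c2)(C(F)(F)F)[O:9]1` is a lactone with a four-membered ring. That ring runs from C4 through C8, C6 and O9 back to C4. C4 is the carbonyl carbon of the lactone: it bears the exocyclic oxygen, which stays on it throughout, and it is bonded to the ring oxygen O9 and to the methylene carbon C8. C8 carries two hydrogens and no other substituent. C6 is the quaternary centre of the ring: it bears the trifluoromethyl group and a phenyl ring with a chlorine meta to the point of attachment, and it is bonded to C8 and O9. It is the one stereocentre of the reactant, drawn as a single configuration. The two breaking bonds share no atom, so the ring comes apart into two fragments of two ring atoms each: C4 with C8, and C6 with O9. In `[CH2:8]=[C:4]=O`, C8-C4 rises to a double bond, and C4 bears two double bonds, one to C8 and one to its oxygen. In `[O:9]=[C:6](c1cccc(Cl)c1)C(F)(F)F`, C6-O9 rises to a double bond, and C6, with three neighbours, is no longer a stereocentre.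

Electronic energies in the gas phase, barriers from the reactant at its lowest located minimum; both levels on geometries from B3LYP-D3(BJ)/def2-SVP. 54.1 kcal/mol at B3LYP/def2-SVP, 53.1 kcal/mol at B3LYP-D3(BJ)/def2-SVP: this step's barrier moves by -1.0 kcal/mol between the two. Its class, 164 steps computed alike, has a median of -0.6 kcal/mol for that change, with eight of ten from -1.1 kcal/mol to 0.0 kcal/mol: this step lies inside that span. Add the class's median to a barrier at B3LYP/def2-SVP: in eight of ten or more of these steps the sum lay within 0.6 kcal/mol of the barrier at B3LYP-D3(BJ)/def2-SVP; on a next step of the class allow for as much. This step's own sum, 53.5 kcal/mol, misses its barrier at B3LYP-D3(BJ)/def2-SVP by 0.4 kcal/mol: within the allowance; taken as it is, the barrier at B3LYP/def2-SVP misses that at B3LYP-D3(BJ)/def2-SVP by 1.0 kcal/mol; this step is itself among the 164 steps counted.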